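The ring of atoms in which the bonds change is the thing to look at in `CC[N+:2](=[CH2:1])[O-:6].N#Cc1cccc([C:5]#[CH:3])c1>>CC[N:2]1[CH2:1][C:5](c2cccc(C#N)c2)=[CH:3][O:6]1`. The step drawn here, read from left to right, is a 1,3-dipolar cycloaddition of a nitrone to an alkyne. On the left stand two separate molecules. One carries the chain C1, N2, O6, with an ethyl group on N2, a methylene end at C1 and the negative charge on O6. The other carries the triple bond C5-C3, where C3 is the terminal carbon with its hydrogen and C5 holds the benzene ring with the cyano group. Two bonds form, C1-C5 and O6-C3. C1-N2 drops to a single bond, and the triple bond C5-C3 becomes a double bond. At the saddle point the reacting atoms form a ring of five atoms: C1, N2, O6, C3 and C5.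

The saddle point and the minima on both sides were optimised at B3LYP-D3(BJ)/def2-SVP. Every other level here is a single point on those structures. As someone deciding whether to try this coupling, I want to know two things. How high is the barrier, and how far does that number differ from level to level?

For the energies, what follows is electronic energy at B3LYP-D3(BJ)/def2-SVP in the gas phase, with each barrier counted from the separated molecules, wherever nothing else is named. Start with the dispersion term: at B3LYP-D3(BJ)/def2-SVP, in electronic energy, the D3(BJ) dispersion term lowers the barrier, counted from the separated molecules, by 7.6 kcal/mol. Next comes a single point on another basis set: with B3LYP-D3(BJ)/def2-SVP as the reference, B3LYP/6-31G(d)//B3LYP-D3(BJ)/def2-SVP gives a barrier, counted from the separated molecules, that is 6.9 kcal/mol higher, in electronic energy in the gas phase (this shift includes the effect of dropping the dispersion correction). Now another family of single points begins: with B3LYP-D3(BJ)/def2-SVP as the reference, M06-2X/6-31G(d)//B3LYP-D3(BJ)/def2-SVP gives a barrier, counted from the separated molecules, that is 1.6 kcal/mol higher, in electronic energy in the gas phase. That method name on another basis set is next: with B3LYP-D3(BJ)/def2-SVP as the reference, M06-2X/6-311+G(d,p)//B3LYP-D3(BJ)/def2-SVP gives a barrier, counted from the separated molecules, that is 4.2 kcal/mol higher, in electronic energy in the gas phase. One further single point closes the round: with B3LYP-D3(BJ)/def2-SVP as the reference, ωB97X-D/6-311+G(d,p)//B3LYP-D3(BJ)/def2-SVP gives a barrier, counted from the separated molecules, that is 5.4 kcal/mol higher, in electronic energy in the gas phase.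

Now for the barriers themselves, taken in the same order. The geometry's own level gives a barrier of 8.2 kcal/mol in electronic energy above the separated molecules at B3LYP-D3(BJ)/def2-SVP in the gas phase. The dispersion term's entry is a barrier of 15.8 kcal/mol in electronic energy above the separated molecules at B3LYP/def2-SVP//B3LYP-D3(BJ)/def2-SVP in the gas phase. The calculation then has a barrier of 15.1 kcal/mol in electronic energy above the separated molecules at B3LYP/6-31G(d)//B3LYP-D3(BJ)/def2-SVP in the gas phase. Next stands a barrier of 9.8 kcal/mol in electronic energy above the separated molecules at M06-2X/6-31G(d)//B3LYP-D3(BJ)/def2-SVP in the gas phase. After that comes a barrier of 12.4 kcal/mol in electronic energy above the separated molecules at M06-2X/6-311+G(d,p)//B3LYP-D3(BJ)/def2-SVP in the gas phase. The round ends with a barrier of 13.6 kcal/mol in electronic energy above the separated molecules at ωB97X-D/6-311+G(d,p)//B3LYP-D3(BJ)/def2-SVP in the gas phase.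

What remains is the balance between the two starting molecules and the finished ring, which a chemist planning the coupling also wants to see. The geometry's own level gives a -51.1 kcal/mol reaction energy in electronic energy between the separate, relaxed molecules of the two sides at B3LYP-D3(BJ)/def2-SVP in the gas phase. Its partner entry is a -45.0 kcal/mol reaction energy in electronic energy between the separate, relaxed molecules of the two sides at B3LYP/def2-SVP//B3LYP-D3(BJ)/def2-SVP in the gas phase. Next stands a -46.6 kcal/mol reaction energy in electronic energy between the separate, relaxed molecules of the two sides at B3LYP/6-31G(d)//B3LYP-D3(BJ)/def2-SVP in the gas phase. After that comes a -55.9 kcal/mol reaction energy in electronic energy between the separate, relaxed molecules of the two sides at M06-2X/6-31G(d)//B3LYP-D3(BJ)/def2-SVP in the gas phase. The following entry is a -49.1 kcal/mol reaction energy in electronic energy between the separate, relaxed molecules of the two sides at M06-2X/6-311+G(d,p)//B3LYP-D3(BJ)/def2-SVP in the gas phase. The last single point gives a -49.1 kcal/mol reaction energy in electronic energy between the separate, relaxed molecules of the two sides at ωB97X-D/6-311+G(d,p)//B3LYP-D3(BJ)/def2-SVP in the gas phase.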